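When `CC/[CH:9]=[N+:2](/C)[CH2-:3]` meets `Br[C:6]#[CH:8]`, does the ethyl-bearing carbon C9 bond to the bromine-bearing carbon C6 or to the hydrogen-bearing carbon C8?

The answer starts from the drawn atoms. In the nitrogen-containing molecule, C9 carries the ethyl group and a hydrogen and is double-bonded to N2. N2 carries a methyl group and a formal positive charge, and it is joined to C3, a methylene end with a formal negative charge. In the bromine-containing molecule, a triple bond joins C6, which carries the bromine, to C8, which carries a hydrogen. C9 and C3 each need one alkyne carbon, and there are two ways to pair them.

The path named substituted carbon at substituted carbon is drawn as `CC/[CH:9]=[N+:2](/C)[CH2-:3].Br[C:6]#[CH:8]>>CC[C@@H:9]1[N:2](C)[CH2:3][CH:8]=[C:6]1Br`. Here C9-C6 forms and C3-C8 forms. The path named substituted carbon at unsubstituted carbon is drawn as `CC/[CH:9]=[N+:2](/C)[CH2-:3].Br[C:6]#[CH:8]>>CC[C@H:9]1[N:2](C)[CH2:3][C:6](Br)=[CH:8]1`. Here C9-C8 forms and C3-C6 forms. Two bonds form in each path, and each drawn product has a ring of five atoms: C9, N2, C3 and the two alkyne carbons. In both drawings C9-N2 drops to a single bond, and the triple bond between C6 and C8 becomes a double bond. N2 and C3 carry no formal charge in either product. The bromine stands on the ring carbon next to C9 in `CC[C@H:9]1[C:6](Br)=[CH:8][CH2:3][N:2]1C` and on the ring carbon next to C3 in `CC[C@@H]1C=C(Br)CN1C`.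

Three questions are open. How far have the new bonds come at each transition state? What barrier does each path have from the shared starting molecules? What differs between the two transition states?

Take the new bonds. At each transition state the reacting atoms form a ring of five atoms. For what comes now, bond orders are Wiberg bond orders in the IAO basis and charges are IAO charges, at B3LYP-D3(BJ)/def2-SVP. For the pairing of C9 with C6, C9-C6 has made 13% of its change in bond order at the transition state of the substituted carbon at substituted carbon path, and C3-C8 has made 12% of its change in bond order. For the pairing of C9 with C8, C9-C8 has made 11% of its change in bond order at the transition state of the substituted carbon at unsubstituted carbon path, and C3-C6 has made 14% of its change in bond order.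

Both paths start from the same two molecules, and their barriers can now stand side by side. Unless the sentence names something else, read every energy as electronic energy at ωB97M-V/def2-TZVP on geometries from B3LYP-D3(BJ)/def2-SVP in the gas phase and every barrier as measured from the separated molecules. Set next to each other, the barrier in electronic energy above the separated molecules at ωB97M-V/def2-TZVP//B3LYP-D3(BJ)/def2-SVP in the gas phase on the substituted carbon at unsubstituted carbon path, 0.3 kcal/mol, and that on the substituted carbon at substituted carbon path, -0.1 kcal/mol, are about the same. Does this gap separate the two paths? The barrier in electronic energy above the separated molecules at ωB97M-V/def2-TZVP//B3LYP-D3(BJ)/def2-SVP in the gas phase of the substituted carbon at substituted carbon path and that of the substituted carbon at unsubstituted carbon path lie 0.4 kcal/mol apart, which counts as about the same. The substituted carbon at substituted carbon path and the substituted carbon at unsubstituted carbon path lie too close to name a winner.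

The transition states themselves remain. Where on the way to the ring do they stand? The transition state is early in both paths. And how do the two new bonds of one path compare with each other? C9-C6 and C3-C8 are about equally far along at the transition state of the substituted carbon at substituted carbon path, and at the transition state of the substituted carbon at unsubstituted carbon path, C3-C6 and C9-C8 are about equally far along.

C6 and C8 swap partners between the paths, and their charges are the next thing to read. Where C9 pairs with C6, the two alkyne carbons carry a charge of -0.20 e on C6 at the transition state of the substituted carbon at substituted carbon path and a charge of -0.25 e on C8. Where C9 pairs with C8, they carry a charge of -0.20 e on C6 at the transition state of the substituted carbon at unsubstituted carbon path and a charge of -0.26 e on C8. For the two carbons of the nitrogen-containing molecule, the two paths are about the same in the charge on C9 and the charge on C3, all at the transition state.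

What of the two rings at the end of the paths? For these products, the reaction energy in electronic energy between the separate, relaxed molecules of the two sides at ωB97M-V/def2-TZVP//B3LYP-D3(BJ)/def2-SVP in the gas phase on the substituted carbon at unsubstituted carbon path, -93.5 kcal/mol, and that on the substituted carbon at substituted carbon path, -94.3 kcal/mol, are about the same. The answer ends with one further pair of barriers: the barrier in electronic energy above the separated molecules at B3LYP-D3(BJ)/def2-SVP in the gas phase on the substituted carbon at unsubstituted carbon path, -2.5 kcal/mol, and that on the substituted carbon at substituted carbon path, -3.0 kcal/mol, are about the same.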